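`C[N-:4][N+:8]#[C:7]C(F)(F)F.CCN(C)[C:9]#[N:3]`

The bonds to be made are C7-N3 and N4-C9, in the reaction `C[N-:4][N+:8]#[C:7]C(F)(F)F.CCN(C)[C:9]#[N:3]>>CCN(C)[c:9]1[n:4](C)[n:8][c:7](C(F)(F)F)[n:3]1`.

The step drawn here, read from left to right, is a 1,3-dipolar cycloaddition of a nitrile imine to a cyano group.

What are the two molecules on the left? The nitrile imine `C[N-:4][N+:8]#[C:7]C(F)(F)F` is a chain of C7, N8 and N4. N4 carries a methyl group and the formal negative charge, N8 carries the formal positive charge, and C7, triply bonded to N8, carries a trifluoromethyl group. The other partner, `CCN(C)[C:9]#[N:3]`, has a cyano group, with C9 triply bonded to N3. C9 is also bonded to an amine nitrogen that bears one methyl group and one ethyl group.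

What stands on the right? The one product, `CCN(C)[c:9]1[n:3][c:7](C(F)(F)F)[n:8][n:4]1C`, is a neutral ring of five atoms, three nitrogens and two carbons, in the sequence C9, N4, N8, C7, N3.

What is gone from the left side? No atom leaves its partner in this step. The triple bonds C7-N8 and N3-C9 are gone, and each of these pairs is now a pair of ring neighbours. The formal charges on N4 and N8 are gone as well.

What sits at the four atoms of the new bonds? N3 alone among them carries no substituent.

Each reaction energy is taken between the separate, relaxed molecules of the two sides; the comparison is of electronic energies in the gas phase; one set of geometries, optimised at B3LYP-D3(BJ)/def2-SVP, serves both levels.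

At M06-2X/def2-TZVP this step's reaction energy is -89.5 kcal/mol; at ωB97M-V/def2-TZVP it is -92.4 kcal/mol, a shift of -2.9 kcal/mol.

In this class, with 76 steps counted, the same change of level shifts the reaction energy by -2.8 kcal/mol in the median, by -3.8 kcal/mol to -1.9 kcal/mol in eight of ten; this step is among those counted and lies inside that span.

As to a further step of the class, the reaction energy at ωB97M-V/def2-TZVP is estimated as the one at M06-2X/def2-TZVP less 2.8 kcal/mol, with a margin of 1.0 kcal/mol, that span's farthest reach from its median; such a margin covers the move from one level to the other and says nothing of the error left at the second.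

On this step: -89.5 kcal/mol less 2.8 kcal/mol gives -92.3 kcal/mol; at ωB97M-V/def2-TZVP the calculation gives -92.4 kcal/mol, a gap of 0.1 kcal/mol, inside the margin; if the 2.8 kcal/mol is left out, the gap comes to 2.9 kcal/mol.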